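In `CO[C:1]1=[CH:4][CH:7]=[CH:6]C1.FC[CH:2]=[O:8]>>CO[C@:1]12C[C@H:6]([CH:7]=[CH:4]1)[O:8][C@H:2]2CF`, the bonds to be made are C1-C2 and C6-O8. C1 carries the methoxy group and sits in the five-membered ring of the left-hand molecule, where C1-C4 and C7-C6 are drawn double and C4-C7 is drawn single. C2 is the carbonyl carbon, it carries the fluoromethyl group, and C2-O8 is drawn double. What has to be broken is the double-bond character of the three drawn double bonds: C1-C4, C7-C6 and C2-O8 each drop to a single bond, and C4-C7 rises to a double bond. In the product the methylene carbon links C1 and C6, and the pair C2 and O8 links them a second way.

The step drawn here, read from left to right, is a hetero-Diels-Alder reaction of a diene with a heterodienophile.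

At the saddle point the reacting atoms form a ring of six atoms, and the transition state is exo. The saddle point and the minima on both sides were optimised at B3LYP-D3(BJ)/def2-SVP, and every other level in this discussion is a single point on those geometries. Two questions are open. How high does the saddle point lie above the separated molecules at each level, and what does each level give for the energy of the whole step? Unless the sentence names something else, read every energy as electronic energy at B3LYP-D3(BJ)/def2-SVP in the gas phase and every barrier as measured from the separated molecules. For the step as drawn, the calculation gives a 16.6 kcal/mol barrier at B3LYP-D3(BJ)/def2-SVP in the gas phase, in electronic energy, above the separated molecules.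

Which barrier belongs to each of the other levels? The single point that keeps the def2-SVP basis set of the geometry's level yields a 19.9 kcal/mol barrier at ωB97X-D/def2-SVP//B3LYP-D3(BJ)/def2-SVP in the gas phase, in electronic energy, above the separated molecules. Among the two single points with the def2-TZVP basis set, one yields an 18.3 kcal/mol barrier at PBE0-D3(BJ)/def2-TZVP//B3LYP-D3(BJ)/def2-SVP in the gas phase, in electronic energy, above the separated molecules. The other comes to a 21.6 kcal/mol barrier at ωB97M-V/def2-TZVP//B3LYP-D3(BJ)/def2-SVP in the gas phase, in electronic energy, above the separated molecules.

Now the product side of the step. At the geometry's own level, the calculation has a reaction energy of -9.3 kcal/mol at B3LYP-D3(BJ)/def2-SVP in the gas phase, in electronic energy, between the separate, relaxed molecules of the two sides. The next single point gives a reaction energy of -13.4 kcal/mol at ωB97X-D/def2-SVP//B3LYP-D3(BJ)/def2-SVP in the gas phase, in electronic energy, between the separate, relaxed molecules of the two sides. Then comes a reaction energy of -11.2 kcal/mol at PBE0-D3(BJ)/def2-TZVP//B3LYP-D3(BJ)/def2-SVP in the gas phase, in electronic energy, between the separate, relaxed molecules of the two sides. The last entry is a reaction energy of -11.0 kcal/mol at ωB97M-V/def2-TZVP//B3LYP-D3(BJ)/def2-SVP in the gas phase, in electronic energy, between the separate, relaxed molecules of the two sides.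

How far does each barrier stand from the barrier at the geometry's own level? Taking the levels in the same order, in electronic energy in the gas phase, the change from B3LYP-D3(BJ)/def2-SVP to ωB97X-D/def2-SVP//B3LYP-D3(BJ)/def2-SVP raises the barrier, counted from the separated molecules, by 3.3 kcal/mol. For the next level, in electronic energy in the gas phase, the change from B3LYP-D3(BJ)/def2-SVP to PBE0-D3(BJ)/def2-TZVP//B3LYP-D3(BJ)/def2-SVP raises the barrier, counted from the separated molecules, by 1.7 kcal/mol. For the last level, in electronic energy in the gas phase, the change from B3LYP-D3(BJ)/def2-SVP to ωB97M-V/def2-TZVP//B3LYP-D3(BJ)/def2-SVP raises the barrier, counted from the separated molecules, by 5.0 kcal/mol.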